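Exam question: for the step `COC(=O)[C:9](C#N)=[N+:6]=[N-:3].COC[C:1](C)=[S:5]>>COC[C@@:1]1(C)[N:3]=[N:6][C@@:9](C#N)(C(=O)OC)[S:5]1`, how high is the barrier at each of three levels of theory applied to one set of optimised structures, and how far do the levels differ?

Answer. At the saddle point, the reacting atoms form a ring of five atoms: C9, N6, N3, C1 and S5. In the drawn reactants, this ring is still open. C9 carries the ester group and the cyano group and is double-bonded to N6, which bears a formal positive charge. N6 is joined to N3, the end atom, which bears a formal negative charge. In the other molecule, C1 carries a methyl group and a methoxymethyl group and is double-bonded to S5. C9-S5 forms and N3-C1 forms, so two new bonds close the ring. C9-N6 drops to a single bond, and S5-C1 drops to a single bond.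

The step drawn here, read from left to right, is a 1,3-dipolar cycloaddition of a diazo compound to a thiocarbonyl group.

The saddle point and the minima on both sides were optimised at B3LYP-D3(BJ)/def2-SVP. Each other level is a single point on those structures. What barrier does each level assign to this saddle point, and what does each assign to the step as a whole? Which way does each barrier differ from that of the geometry's own level, and by how much?

Unless something else is named, barriers are counted from the separated molecules and given in electronic energy, in the gas phase, at B3LYP-D3(BJ)/def2-SVP. The optimisation level itself assigns the saddle point an 8.0 kcal/mol barrier at B3LYP-D3(BJ)/def2-SVP in the gas phase, in electronic energy, above the separated molecules. A single point on the same structures returns a 20.0 kcal/mol barrier at B3LYP/6-31G(d)//B3LYP-D3(BJ)/def2-SVP in the gas phase, in electronic energy, above the separated molecules. The remaining level returns a 16.7 kcal/mol barrier at ωB97X-D/6-311+G(d,p)//B3LYP-D3(BJ)/def2-SVP in the gas phase, in electronic energy, above the separated molecules.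

Now the whole step, from the two reactants to the closed ring of the product. The optimised minima carry a -20.0 kcal/mol reaction energy at B3LYP-D3(BJ)/def2-SVP in the gas phase, in electronic energy, between the separate, relaxed molecules of the two sides. The single points on these minima give a -11.4 kcal/mol reaction energy at B3LYP/6-31G(d)//B3LYP-D3(BJ)/def2-SVP in the gas phase, in electronic energy, between the separate, relaxed molecules of the two sides. The last level gives a -20.9 kcal/mol reaction energy at ωB97X-D/6-311+G(d,p)//B3LYP-D3(BJ)/def2-SVP in the gas phase, in electronic energy, between the separate, relaxed molecules of the two sides.

That leaves the shifts of the barrier, taken in the same order of levels. From B3LYP-D3(BJ)/def2-SVP to B3LYP/6-31G(d)//B3LYP-D3(BJ)/def2-SVP the barrier, counted from the separated molecules, rises by 12.0 kcal/mol; both barriers are in electronic energy in the gas phase. For the remaining level, from B3LYP-D3(BJ)/def2-SVP to ωB97X-D/6-311+G(d,p)//B3LYP-D3(BJ)/def2-SVP the barrier, counted from the separated molecules, rises by 8.7 kcal/mol; both barriers are in electronic energy in the gas phase.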